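Start with what is drawn. The reactant `O=[C:7](O)[CH2:6][C:9](CO)=[O:4]` is a short chain: the methylene carbon C6 sits between two carbonyl carbons. On one side is C7, the carbon of the carboxylic acid group, which carries a carbonyl oxygen and a hydroxyl group. On the other side is C9, the ketone carbon, which carries the oxygen O4 and a hydroxymethyl group. In the product `O=[C:7](O)[O:4][C:9](CO)=[CH2:6]` the acid carbon has moved from carbon to oxygen. C7-O4 forms and C6-C7 breaks. C6-C9 rises to a double bond, and C9-O4 drops to a single bond. C6 ends up as a terminal methylene, and C7 is now bonded to three oxygens. The four reacting atoms, C7, C6, C9 and O4, form a ring of four atoms at the transition state.

What would one expect from the structures alone? The forecaster reasoned that such a small ring would push the acid carbon into an awkward bridging place between a carbon and an oxygen. It reasoned that the ketone oxygen should be a poor nucleophile toward an acid carbon, and that trading a carbon-carbon bond for a carbon-oxygen bond would pay back only part of the cost. The forecaster expected the climb to be costly on that account, eased somewhat because the carbonyl on C7 could accept the lone pair of O4. On the sequence, the forecaster pictured O4 engaging C7 before the carbon-carbon bond would yield, and it thought that C6-C7 would lengthen decisively only once that contact was developed. It expected a path in two stages around one saddle point, since making should come distinctly before breaking. The forecaster judged that the saddle point would lie midway, because both partial bonds should be alike in extent there.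

Now the path itself, from the reactant end. Two conventions come beforehand: barriers are counted from the minimum at the reactant end of the path; unless something else is named they are given in electronic energy, in the gas phase, at B3LYP-D3(BJ)/def2-SVP. Also, charges are IAO charges and bond orders are Wiberg bond orders in the IAO basis.

The thing to look at near the start is how close O4 stands to C7 and how long the bond from C7 to the methylene carbon is. In the calculation, at 2% of the stretch of the path in which the bonds change the electronic energy at B3LYP-D3(BJ)/def2-SVP in the gas phase is 21.8 kcal/mol above the minimum at the reactant end of the path, with C7-O4 at 2.14 Å (bond order 0.07), C6-C7 at 1.59 Å (0.91).

Next, look at the same two distances beyond the top of the path, on the product side. There, at 73% of that stretch the energy is 52.6 kcal/mol, with C7-O4 at 1.53 Å (bond order 0.78), C6-C7 at 2.19 Å (0.14).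

Where is the top? The transition state comes at 55% of the stretch of the path in which the bonds change. As to its position, the blind forecast that the transition state would be central holds: judged by how far the bond changes have come, the transition state is central.

How do the two main bonds stand at that point? C6-C7 and C7-O4 are about equally far along at the transition state. C7-O4 reaches half of its change at 53% of the stretch of the path in which the bonds change, and C6-C7 reaches half of its change at 52% of that stretch. Now the sequence. The blind forecast that C7-O4 would change before C6-C7 along the path stays open: the calculation does not settle it. The forecast that the path would run in two stages does not hold: the path has a single stage.

That leaves the height. The path tops out with a 64.7 kcal/mol barrier in electronic energy above the minimum at the reactant end of the path at B3LYP-D3(BJ)/def2-SVP in the gas phase. A single-point check on the same geometries gives a 64.8 kcal/mol barrier in electronic energy above the minimum at the reactant end of the path at ωB97M-V/def2-TZVP//B3LYP-D3(BJ)/def2-SVP in the gas phase. On the height, the blind forecast of 48.0 kcal/mol for the barrier in electronic energy above the minimum at the reactant end of the path at B3LYP-D3(BJ)/def2-SVP in the gas phase came out 16.7 kcal/mol too low.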